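Which bonds change in `COc1cccc([C-:2]([CH:8]=[CH2:6])[N+:9]#[C:7]C)c1>>COc1cccc([C:2]2=[CH:8][CH2:6][C:7](C)=[N:9]2)c1`, and how far does the barrier of this step depend on the kind of calculation?

As drawn, from left to right, this step is a 1,5-electrocyclisation of a C-vinyl nitrile ylide.

One bond has to be made, C7-C6, and none on the list of changes is broken outright. The reactant is a single open chain of five heavy atoms, running C6, C8, C2, N9, C7, and the new bond joins its two ends. C6 is the terminal methylene carbon of the vinyl group, and C7 is the nitrile carbon. Three other bonds change as drawn: C8-C6 drops to a single bond, C2-C8 rises to a double bond, and C7-N9, drawn as a triple bond in the reactant, drops to a double bond. C2-N9 is drawn as a single bond on both sides.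

Now look at what sits on these atoms. C2 carries the formal negative charge and N9 the formal positive charge. C2 also bears a phenyl ring, which has a methoxy group meta to the point of attachment. C7 bears a methyl group. N9 has no substituent of its own, only its bonds to C2 and C7. The hydrogens stay where they are in the reaction as drawn: one on C8 and two on C6.

The product is neutral and holds a new five-membered ring made of C2, C8, C6, C7 and N9. The aryl group on C2 and the methyl group on C7 stand outside that ring, and C6 is now a ring methylene group.

Both barriers are electronic energies in the gas phase, counted from the reactant at its lowest located minimum, on geometries from B3LYP-D3(BJ)/def2-SVP.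

-2.7 kcal/mol: by so much this step's barrier moves from M06-2X/def2-TZVP, 11.7 kcal/mol, to ωB97M-V/def2-TZVP, 9.0 kcal/mol.

That move has a median of -2.8 kcal/mol in its class (39 steps computed alike) and runs from -3.2 kcal/mol to -2.6 kcal/mol in eight of ten: this step lies inside that span.

Add the class's median to a barrier at M06-2X/def2-TZVP: in eight of ten or more of these steps the sum lay within 0.4 kcal/mol of the barrier at ωB97M-V/def2-TZVP; on a next step of the class allow for as much.

For this step the sum is 8.9 kcal/mol and the barrier at ωB97M-V/def2-TZVP 9.0 kcal/mol: 0.1 kcal/mol apart, within the allowance; with nothing added the two barriers lie 2.7 kcal/mol apart; this step is itself among the 39 steps counted.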